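`[H]/N=C/O[CH2:9][C:1]#[N:5]`

The bonds at stake are C9-N5 and C9-C1, in `[H]/N=C/O[CH2:9][C:1]#[N:5]>>[H]/N=C/O[CH2:9][N+:5]#[C-:1]`. In this step a carbon-nitrogen bond forms and a carbon-carbon bond breaks; the steps of its class, steps that start from one molecule, taken from two public data sets and computed anew, all share this pattern of bonds between the same elements. For the class it counts which bonds change and which of them share an atom, nothing else in the molecule; no member has more than 10 non-hydrogen atoms.

The reactant is a short open chain. At one end stands a nitrogen carrying one hydrogen, joined by a double bond to a carbon that carries one hydrogen and an oxygen. That oxygen is bonded to the methylene carbon C9, which carries two hydrogens. C9 is also bonded to C1, the carbon of a cyano group, and C1 has a triple bond to N5. N5 is the far end of the chain, with C1 as its one neighbour, and the drawing puts a formal charge on neither atom. The two bonds that change meet at C9, the atom that holds on to its oxygen and hydrogens on both sides of the arrow. C9-C1 breaks and C9-N5 forms, and the two atoms of the cyano group are thereby attached to C9 through the nitrogen end. What is new in the product is an isocyano group: N5 now stands between C9 and C1 and bears a formal plus charge, while C1 is the chain end, with N5 as its one neighbour, and bears a formal minus charge.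

The geometries come from B3LYP-D3(BJ)/def2-SVP; the barriers, electronic energies in the gas phase, count from the minimum at the reactant end of the path. -0.2 kcal/mol: by so much this step's barrier moves from B3LYP/def2-SVP, 60.7 kcal/mol, to B3LYP-D3(BJ)/def2-SVP, 60.5 kcal/mol. In its class, 297 steps computed alike, the same change comes to -0.3 kcal/mol in the median and to between -1.0 kcal/mol and +0.4 kcal/mol in eight of ten: this step lies inside that span. In the median the class hardly moves, by -0.3 kcal/mol: what matters is the allowance; the barrier at B3LYP-D3(BJ)/def2-SVP of a next step computed alike is estimated by its barrier at B3LYP/def2-SVP with the class's median added, give or take 0.7 kcal/mol: in the class itself that held for eight of ten or more of the steps. If nothing is added, this step's barrier at B3LYP/def2-SVP is 0.2 kcal/mol off the one at B3LYP-D3(BJ)/def2-SVP; with the median added the sum reads 60.4 kcal/mol and misses by 0.1 kcal/mol: within the allowance. This step is one of the 297 steps counted.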